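Notes to self on the shift that takes `[H]/N=C\CC(=O)C(N)=O` to `[H]/N=C\OC(=C)C(N)=O`, labelled `[H]/N=[CH:7]\[CH2:2][C:3](C(N)=O)=[O:6]>>[H]/N=[CH:7]\[O:6][C:3](C(N)=O)=[CH2:2]`.

On seeing the two structures, the forecaster thought of a migration: the iminomethyl carbon C7 would leave the alpha carbon C2 and land on the ketone oxygen O6. The forecaster pictured the double bond relocating across the C2, C3, O6 unit while C7 travels. To the forecaster, a migrating carbon that has to bridge two atoms in a one-three relation should face an unfavourable orbital arrangement, so the climb was expected to lie above ordinary pericyclic values. The forecaster reasoned that the imine carbon should be electrophilic, and that a lone pair on O6 could start to bond to it while the old bond stretches. It reasoned that the amide on C3 would steady enolate-like character at C3 and C2. The forecaster judged that this help would be weak against the cost of a carbon-carbon single bond. The forecaster argued that trading a carbonyl and a carbon-carbon single bond for an alkene and a carbon-oxygen single bond should cost energy, so the saddle point was expected to lie at the midpoint of the change at least. Both bonds to C7 were expected to be partial there, and the guessed position was central.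

What the drawings fix by themselves: C7-O6 forms, C7-C2 breaks. C3-C2 rises to a double bond, and C3-O6 drops to a single bond. The reacting atoms C7, C2, C3 and O6 make a ring of four atoms at the transition state. The amide on C3 and the imine nitrogen on C7 are carried along unchanged.

Geometry comes next, starting with the new bond. The optimised saddle point has a C7-O6 distance of 2.04 Å at the transition state, against a C7-O6 distance of 1.38 Å at the product end of the path. On this length, the blind forecast of 1.95 Å for C7-O6 at the transition state came out 0.09 Å too short, which counts as a hit. Then the old bond. It starts from a C7-C2 distance of 1.53 Å at the reactant end of the path, and the saddle point shows a C7-C2 distance of 2.36 Å at the transition state. The forecast of 2.05 Å for C7-C2 came out 0.31 Å too short. The structure is a proper saddle point with a single imaginary frequency of 629i cm-1, and in that mode C7-O6 makes up 68% of the stretching of the two forming and breaking bonds in the imaginary mode.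

Now the height of the climb. Convention for my own later reading: barriers are counted from the minimum at the reactant end of the path; unless something else is named they are given in electronic energy, in the gas phase, at B3LYP-D3(BJ)/def2-SVP. Between the two ends the calculation finds a reaction energy in electronic energy between the minima at the two ends of the path at B3LYP-D3(BJ)/def2-SVP in the gas phase that comes to 11.3 kcal/mol. Checking the other functionals, I get a 69.1 kcal/mol barrier in electronic energy above the minimum at the reactant end of the path at M06-2X/def2-TZVP//B3LYP-D3(BJ)/def2-SVP in the gas phase. The third functional yields a 70.4 kcal/mol barrier in electronic energy above the minimum at the reactant end of the path at ωB97M-V/def2-TZVP//B3LYP-D3(BJ)/def2-SVP in the gas phase. At the geometry's own level there is a 69.0 kcal/mol barrier in electronic energy above the minimum at the reactant end of the path at B3LYP-D3(BJ)/def2-SVP in the gas phase. For the barrier, the blind forecast of 52.0 kcal/mol for the barrier in electronic energy above the minimum at the reactant end of the path at B3LYP-D3(BJ)/def2-SVP in the gas phase came out 17.0 kcal/mol too low.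

Last question: where on the way from reactant to product does the saddle point sit? A note on definitions: bond orders are Wiberg bond orders in the IAO basis and charges are IAO charges. The two bonds to C7 show a C7-O6 bond order of 0.24 at the transition state and a C7-C2 bond order of 0.21. The backbone has a C3-C2 bond order of 1.42 and a C3-O6 bond order of 1.24. In terms of progress, C7-O6 has covered 23% of the way to its product bond order, while C7-C2 has covered 79% of the way to its product bond order. Charges for the record: O6 carries -0.38 e on O6 at the reactant end of the path and -0.55 e on O6 at the transition state; C7 carries 0.05 e on C7 at the reactant end of the path and 0.21 e on C7 at the transition state. As an average, the two forming and breaking bonds have made 51% of their change in bond order on average. Regarding position, the blind forecast that the transition state would be central holds: this is a central transition state.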